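Bonds to make and break, by atom label, in `COC(OC)[C@@H:7]([C:1]#[CH:2])[O:9][CH:6]=[CH2:5]>>COC(OC)[CH:7]=[C:1]=[CH:2][CH2:5][CH:6]=[O:9]`: C5-C2 forms and O9-C7 breaks. As drawn, from left to right, this step is a propargyl Claisen-type [3,3]-sigmatropic rearrangement to an allene.

The reactant `[CH:2]#[C:1][C@@H:7]([O:9][CH:6]=[CH2:5])C(OC)OC` is an open chain with no ring. Its stereocentre C7 bears one hydrogen, the ethynyl group made of C1 and C2, the oxygen O9, and a dimethoxymethyl group. O9 also bears the vinyl group, with C6 as the carbon on oxygen and C5 as the methylene end. C2 is the terminal alkyne carbon and carries one hydrogen. So the reacting atoms run along one chain from C5 through C6, O9, C7 and C1 to C2, and C5 and C2 are the two ends of that chain.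

Four further bonds change order as drawn. C6-O9 rises to a double bond. C5-C6 drops to a single bond. C7-C1 rises to a double bond. C1-C2 drops to a double bond. At the saddle point the reacting atoms form a ring of six atoms: C5, C6, O9, C7, C1 and C2.

New in the product `COC([CH:7]=[C:1]=[CH:2][CH2:5][CH:6]=[O:9])OC`: an allene across C7, C1 and C2, and an aldehyde at C6, which now bears O9 as its carbonyl oxygen. C7 keeps its hydrogen and the dimethoxymethyl group. C2 keeps its hydrogen and now bears the methylene C5, which links the allene to the aldehyde. The product is drawn with no stereo mark.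

Gas phase, electronic energies, barriers from the reactant at its lowest located minimum; the geometries come from B3LYP-D3(BJ)/def2-SVP. 26.1 kcal/mol at B3LYP-D3(BJ)/def2-SVP, 26.0 kcal/mol at B3LYP-D3(BJ)/def2-TZVP: this step's barrier moves by -0.1 kcal/mol between the two. The class's own record, 112 steps computed alike: a median move of -1.1 kcal/mol, eight of ten from -1.8 kcal/mol to +0.3 kcal/mol: this step lies inside that span. Add the class's median to a barrier at B3LYP-D3(BJ)/def2-SVP: in eight of ten or more of these steps the sum lay within 1.4 kcal/mol of the barrier at B3LYP-D3(BJ)/def2-TZVP; on a next step of the class allow for as much. For this step the sum is 25.0 kcal/mol and the barrier at B3LYP-D3(BJ)/def2-TZVP 26.0 kcal/mol: 1.0 kcal/mol apart, within the allowance.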